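The step is drawn as `c1c(Cl)c(Cl)ccc1[C@H:6]1[N:2]=[C:1](c2c(cccc2F)F)OC1.[O:7][N:3]1C(c2ccccc2C1=O)=O>>O1[C:1](=[N:2][C:6](C1)c1ccc(c(c1)Cl)Cl)c1c(cccc1F)F.c1ccc2c(c1)C([N:3]([OH:7])C2=O)=O`. On the left, C6 carries H6, a dichlorophenyl ring and the ring methylene group, and it is bonded to N2. C6 is also drawn with a defined configuration. N2 is joined by a double bond to C1, and C1 carries a difluorophenyl ring and the ring oxygen. In the phthalimide oxyl, the radical oxygen O7 sits on N3, and N3 stands between the two carbonyl groups of the imide. On the right, C6 is a carbon radical bearing the same two carbon groups and N2, while O7 carries the former H6. H6-O7 forms and C6-H6 breaks.

The drawing shows a hydrogen atom transfer to the phthalimide N-oxyl radical.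

Two questions are open at this stage. How far is H6 from C6 and from O7 in the transition state? And what happens to the bonds beside the two radical centres, which the drawing leaves as they are on both sides?

The calculation places H6 on C6 with C6-H6 measuring 1.09 Å at the start of the path. The transition state has 1.30 Å for H6-O7 and 1.28 Å for C6-H6. On the oxygen side of the product there is H6-O7 measuring 0.97 Å at the product end of the path.

Beside C6, the computed structures have an N2-C6 distance of 1.47 Å at the reactant end of the path, N2-C6 measuring 1.42 Å at the saddle and N2-C6 measuring 1.34 Å at the end of the path. The neighbouring bond in the ring shows C1-N2 at 1.26 Å at the path's start, C1-N2 measuring 1.28 Å in the transition state and C1-N2 measuring 1.31 Å at the end of the path. In the other partner, the bond between the two heteroatoms appears as N3-O7 measuring 1.25 Å at the path's reactant end, N3-O7 measuring 1.31 Å at the transition state and N3-O7 measuring 1.36 Å at the product end of the path.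

That leaves the energies: how large is the barrier, and where does the step finish?

The coordinates and energies are those of the neural network potential OrbMol v2. The potential was trained to match ωB97M-V/def2-TZVPD. Every electronic energy includes a correction from a small network trained on like steps at the potential's target DFT level. For the figures below, the scale is gas-phase electronic energy, from the two partners' complex. The hydrogen transfer as drawn faces a 19.8 kcal/mol barrier. The balance of the step is a -7.2 kcal/mol reaction energy from start to end of the path, with the products still together as one complex. Just one starting arrangement and conformer of the partners was followed. Zero-point energy is left out of the electronic energies, and a hydrogen moves in this step.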